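Take the structures first: `C/[CH:2]=[CH:4]/[CH:5]=[CH2:3].C/[N:1]=[CH:9]/C1OCCO1>>C[C@H:2]1[CH:4]=[CH:5][CH2:3][N:1](C)[C@H:9]1C1OCCO1`. What sits on the reacting atoms? C2 carries a methyl group, and C3 is a bare methylene end. N1 carries a methyl group, and C9 carries a five-membered ring with two oxygens. Which bonds must change? The new bonds are C2-C9 and C3-N1. C4-C5 rises to a double bond. C2-C4 drops to a single bond, C5-C3 drops to a single bond, and C9-N1 drops to a single bond.

The step drawn here, read from left to right, is a hetero-Diels-Alder reaction of a diene with a heterodienophile.

What could one expect from these groups alone? The forecaster reasoned that neither group on the imine would withdraw electrons strongly. It reasoned that the imine would be a poor partner and that the frontier-orbital gap would stay wide. The methyl on C2 should help a little. The forecaster expected the barrier of an unactivated thermal cycloaddition. And where should the step end? The forecaster reasoned that two pi bonds would become two sigma bonds. It thought that the new carbon-nitrogen bond and the strong imine pi bond would keep the energy release moderate.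

Before any number, what does "the barrier" refer to? The setting, unless another is named: electronic energy, ωB97M-V/def2-TZVP//B3LYP-D3(BJ)/def2-SVP, the gas phase, with a barrier measured from the separated molecules. The calculation places the saddle point at a barrier of 26.4 kcal/mol at ωB97M-V/def2-TZVP//B3LYP-D3(BJ)/def2-SVP in the gas phase, in electronic energy, above the separated molecules. On that height, the blind forecast of 30.0 kcal/mol for the barrier in electronic energy above the separated molecules at ωB97M-V/def2-TZVP//B3LYP-D3(BJ)/def2-SVP in the gas phase came out 3.6 kcal/mol too high.

Is bare electronic energy all that has to be known? Zero-point energy is the vibrational energy that a molecule keeps even at absolute zero. With that term included, the saddle point stands at a barrier of 28.7 kcal/mol at ωB97M-V/def2-TZVP//B3LYP-D3(BJ)/def2-SVP in the gas phase, in electronic energy with zero-point energy, above the separated molecules. What do thermal terms add? Enthalpy brings a barrier of 27.5 kcal/mol at ωB97M-V/def2-TZVP//B3LYP-D3(BJ)/def2-SVP in the gas phase, in enthalpy, above the separated molecules. And free energy? Its harmonic form yields a barrier of 43.3 kcal/mol at ωB97M-V/def2-TZVP//B3LYP-D3(BJ)/def2-SVP in the gas phase, in free energy (harmonic, 1 atm), above the separated molecules. Do the low modes matter? Their treatment yields a barrier of 43.2 kcal/mol at ωB97M-V/def2-TZVP//B3LYP-D3(BJ)/def2-SVP in the gas phase, in free energy (low modes after Grimme, 1 atm), above the separated molecules. Does the standard state matter? The other choice yields a barrier of 41.4 kcal/mol at ωB97M-V/def2-TZVP//B3LYP-D3(BJ)/def2-SVP in the gas phase, in free energy (harmonic, 1 M), above the separated molecules.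

Is the electronic figure tied to one method? One set of structures, the saddle point and the minima on both sides as optimised at B3LYP-D3(BJ)/def2-SVP, gives a barrier in electronic energy above the separated molecules in the gas phase of 18.9 kcal/mol at B3LYP-D3(BJ)/def2-SVP, 24.9 kcal/mol at B3LYP-D3(BJ)/def2-TZVP, 25.4 kcal/mol at M06-2X/def2-TZVP, 17.3 kcal/mol at PBE0-D3(BJ)/def2-SVP and 26.4 kcal/mol at ωB97M-V/def2-TZVP.

What does a surrounding medium do? Going from the gas phase to a conductor-like polarizable continuum model of acetonitrile at B3LYP-D3(BJ)/def2-SVP, in electronic energy, raises the barrier, counted from the separated molecules, by 2.0 kcal/mol. For the other solvent, going from the gas phase to a conductor-like polarizable continuum model of toluene at B3LYP-D3(BJ)/def2-SVP, in electronic energy, raises the barrier, counted from the separated molecules, by 1.1 kcal/mol.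

Where does the step lead? The path closes with a reaction energy of -28.9 kcal/mol at ωB97M-V/def2-TZVP//B3LYP-D3(BJ)/def2-SVP in the gas phase, in electronic energy, between the minima at the two ends of the path. The blind forecast of -26.0 kcal/mol for the reaction energy in electronic energy between the separate, relaxed molecules of the two sides at ωB97M-V/def2-TZVP//B3LYP-D3(BJ)/def2-SVP in the gas phase came out 6.9 kcal/mol too high.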